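`N#CC[C:7]#[N+:6][S-:8].COC[C:2](c1ncco1)=[O:5]`

Two bonds have to be made, C7-O5 and S8-C2, in the reaction we have on the board: `N#CC[C:7]#[N+:6][S-:8].COC[C:2](c1ncco1)=[O:5]>>COC[C@:2]1(c2ncco2)[S:8][N:6]=[C:7](CC#N)[O:5]1`. Let us read the left side slowly. In `N#CC[C:7]#[N+:6][S-:8]` we have the chain C7, N6, S8. C7 is triply bonded to N6 and carries a methylene group with a cyano group on it. N6 holds a formal positive charge, and S8, at the end of the chain, holds a formal negative charge. In `COC[C:2](c1ncco1)=[O:5]` the atom to watch is C2, the carbonyl carbon, double-bonded to O5. C2 carries a methoxymethyl group and a ring. That ring has five members, among them one nitrogen and one oxygen, and it is drawn alike on both sides of the arrow.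

Now the right side, `COC[C@:2]1(c2ncco2)[S:8][N:6]=[C:7](CC#N)[O:5]1`. O5 is bonded to C7, and S8 is bonded to C2. The product holds a second ring of five members, made of sulfur, nitrogen, carbon, oxygen and carbon in turn. Nothing is drawn as breaking outright. O5-C2 drops to a single bond. C7-N6 is triple on the left and double on the right.

The step drawn here, read from left to right, is a 1,3-dipolar cycloaddition of a nitrile sulfide to a carbonyl group.

To follow the step we need two conventions. The level is B3LYP-D3(BJ)/def2-SVP in the gas phase and the energies are given in electronic energy, unless something else is named; a barrier is counted from the complex of the two partners. The bond orders are of Wiberg's kind, in the IAO basis.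

We start walking along the path with our eyes on C7-O5 and S8-C2. 24% into the stretch of the path in which the bonds change, the electronic energy at B3LYP-D3(BJ)/def2-SVP in the gas phase stands at 6.8 kcal/mol above the complex of the two partners; C7-O5 is 2.24 Å long (bond order 0.11), S8-C2 is 2.72 Å long (0.17).

Where does the transition state lie? The transition state lies at 43% of the stretch of the path in which the bonds change. Judged by how far the bond changes have come, the transition state is early. The path runs in one stage.

How high is that saddle point? The calculation gives a 9.1 kcal/mol barrier in electronic energy above the complex of the two partners at B3LYP-D3(BJ)/def2-SVP in the gas phase. Beside it stands a 9.3 kcal/mol barrier in electronic energy above the complex of the two partners at ωB97M-V/def2-TZVP//B3LYP-D3(BJ)/def2-SVP in the gas phase.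

We walk on along the path. What do C7-O5 and S8-C2 look like at the next point we pick? 50% into the stretch of the path in which the bonds change, the electronic energy at B3LYP-D3(BJ)/def2-SVP in the gas phase stands at 8.5 kcal/mol above the complex of the two partners; C7-O5 is 1.88 Å long (bond order 0.39), S8-C2 is 2.51 Å long (0.39). The point at 50% of that stretch is not the path's end: its energy stands 31.5 kcal/mol above the minimum at the product end of the path. For the step as drawn the calculation finds a reaction energy in electronic energy between the minima at the two ends of the path at B3LYP-D3(BJ)/def2-SVP in the gas phase that comes to -23.0 kcal/mol. For steps of this kind the more reliable ωB97M-V/def2-TZVP puts the reaction energy about 13 kcal/mol lower than B3LYP-D3(BJ)/def2-SVP does, which would make it about -36 kcal/mol for this step.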